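`C[C@@:4]1(c2ccccc2)[CH2:9][CH:6]=[N:2]1>>C/[C:4](c1ccccc1)=[N:2]\[CH:6]=[CH2:9]`

`C[C@@:4]1(C#N)[CH2:9][CH:6]=[N:2]1>>C/[C:4](C#N)=[N:2]\[CH:6]=[CH2:9]`

The two reactions shown share their class: either one, taken from left to right as drawn, is a four-electron ring opening of a 1-azetine.

The phenyl member and the cyano member both have a four-membered ring on the left-hand side and an open chain on the right-hand side. On the left-hand side of each, N2 is double-bonded to C6, C6 is bonded to the methylene carbon C9, C9 is bonded to C4, and C4 closes the ring back to N2. C4 also bears a methyl group in both members. On the right-hand side of each, N2 links C4 to C6, and C9 is the methylene end of the chain. The same changes in bonding apply to both members. C9-C4 breaks, and it is the one bond that is gone from the right-hand side. N2-C4 rises to a double bond. C9-C6 rises to a double bond. C6-N2 drops to a single bond. One group is changed from one member to the other: the phenyl member carries a phenyl group on C4, and the cyano member carries a cyano group there. On both sides of each reaction this group stands directly on C4, an atom whose bonds change: on the left-hand side C4 is a ring atom bonded to N2 and C9, and on the right-hand side C4 is the chain atom double-bonded to N2.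

Lower means more negative or less positive, and a lower member is named only where the two differ by more than 1.0 kcal/mol; what is compared throughout is the reaction energy at B3LYP-D3(BJ)/def2-SVP in the gas phase; structures are not part of the comparison: reactants and products are those of B3LYP-D3(BJ)/def2-SVP, and so are the harmonic frequencies; one definition serves both members: right-hand side less left-hand side, taken between the reactant and the product, each at its lowest located minimum; each free energy is that of ideal gases at 1 atm and 298.15 K. In electronic energy, -12.4 kcal/mol is computed as the reaction energy of the phenyl member, -9.4 kcal/mol as that of the cyano member; the difference comes to 3.0 kcal/mol, and the lower value belongs to the phenyl member. In free energy the reaction energy of the phenyl member is -14.2 kcal/mol and that of the cyano member -11.6 kcal/mol: the phenyl member is lower in reaction energy by 2.6 kcal/mol. The difference, the cyano member's reaction energy less the phenyl member's, is itself a reaction energy: that of a formal exchange, the cyano member's reaction run forwards and the phenyl member's run backwards. Between electronic energy and free energy the shifts in reaction energy are -1.8 kcal/mol for the phenyl member, -2.2 kcal/mol for the cyano member; that takes the difference from +3.0 kcal/mol to +2.6 kcal/mol: a change of 0.4 kcal/mol. From 264 reactions of this class 313 pairs were formed and counted: a reaction energy shifts by 1.5 kcal/mol in the median, a difference by 0.4 kcal/mol (sizes only); eight in ten differences change by 1.0 kcal/mol at most; a lower member can be named in electronic energy in 232 pairs: in free energy the same member is lower in 198, the other in none, and the call is too close in 34; this pair is part of that count. If a further pair from the class is to be judged, take the difference as it stands in electronic energy and use that value in free energy: eight pairs out of ten stay within 1.0 kcal/mol; the lower member stays the lower in 198 of 232 pairs that can be ranked; for a single reaction energy the median shift is 1.5 kcal/mol, two times the difference's 0.4 kcal/mol or more; the accuracy of the harmonic treatment is not what these counts test. The rule, applied to this pair, misses by 0.4 kcal/mol, within the 1.0 kcal/mol allowed; the phenyl member stays the lower member, in electronic energy and in free energy.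

How often such an estimate holds was counted on some computed cases of the class; for further cases it may hold less often.

On the same geometries the more reliable ωB97M-V/def2-TZVP gives electronic reaction energies of -5.4 kcal/mol for the phenyl member and -2.5 kcal/mol for the cyano member.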